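What can be claimed with no calculation in hand? Only what the drawing shows: `o1c[c:9](c(=O)cc1COCCC)[O-:7].c1cc(F)ccc1[CH2:3][Br:5]>>O(CCC)Cc1cc(=O)[c:9]([O:7][CH2:3]c2ccc(cc2)F)co1.[Br-:5]`. On the left, O7 bears the negative charge and is bonded to C9, a ring carbon of the substrate. C9 has the ring carbonyl carbon on one side and, on the other, a ring carbon joined to the ring oxygen. The propoxymethyl group stands on the other ring carbon joined to that oxygen. In the fluorobenzyl bromide, C3 is a methylene carbon carrying Br5 and the benzene ring, with fluorine para to C3. One bond forms and one breaks: O7-C3 forms, C3-Br5 breaks.

As drawn, the step is a displacement of halide from an alkyl halide by an aryloxide.

What has to be known next? How long is each of those bonds at the saddle point, and does O7 stand opposite Br5 around C3? Two reference distances lie outside the transition state: the computation returns C3-Br5 of length 1.99 Å at the reactant end of the path, and an O7-C3 distance of 1.44 Å at the product end. The saddle point itself shows an O7-C3 distance of 2.09 Å and C3-Br5 at 2.43 Å in the transition state. Around C3 the optimised structure shows an angle O7-C3-Br5 of 166° in the transition structure.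

How much bonding do those distances carry? For that question, bond orders (Wiberg) and charges are from GFN2-xTB. The saddle point has O7-C3 with a bond order of 0.26 in the transition state and C3-Br5 with a bond order of 0.51. And C9-O7, drawn single on both sides? The same structure has C9-O7 with a bond order of 1.33.

Which partner supplies the electrons for the new bond? The substrate has given up charge at the transition state, and the fluorobenzyl bromide has taken up charge at the transition state.

How high, then, is the climb?

The coordinates and energies come from OrbMol v2, which is a neural network potential. For this last question, the zero is the two partners' complex, with gas-phase electronic energy, unless said otherwise. For this step the computation returns a barrier of 10.3 kcal/mol. The barrier comes from a single starting conformer. The potential was fitted to ωB97M-V with def2-TZVPD.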